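Here is the step on the board, and I want you to read it from left to right: `C(n1c2c(c(=O)n1Cc1c(F)cc(cc1)Br)cc([N+]([O-])=O)cc2)[C@@]([O-:2])(OCC(F)(F)F)[NH2+:7]CCC.[nH:4]1[c:9](=[O:6])cccc1>>[C@](Cn1n(c(c2cc(ccc12)[N+]([O-])=O)=O)Cc1ccc(Br)cc1F)([OH:2])([NH:7]CCC)OCC(F)(F)F.[n:4]1[c:9]([OH:6])cccc1`.

On seeing these structures, the forecaster thought the pyridone would work as a shuttle with two hands, giving one proton and taking another. Now read the drawing for yourself. N7 and O2 sit on the same carbon, N7 with a positive formal charge and O2 with a negative one. The pyridone carries H4 on N4 and has O6 on C9, the atom next to N4. O2-H4 and H7-O6 form, while N7-H7 and N4-H4 break. In the products, O2 carries the former H4, O6 carries the former H7, and N7 is a neutral nitrogen.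

How high should the barrier be? The forecaster reasoned that the charge-separated reactant would be very poorly stabilised in the gas phase. The forecaster argued that the alkoxide would be an extremely strong base and the neighbouring ammonium a good acid. The forecaster assumed that both weak contacts to the pyridone were present in the reactant, with little reorganisation needed. The forecaster concluded that the free energy correction would change the barrier little.

And what should the saddle point look like? The forecaster expected a concerted but asynchronous transfer. The alkoxide was thought to be the stronger driving partner, so H4 should be the proton further on. N4-H4 should be stretched, with H4 nearly shared with O2. The forecaster reasoned that O6 would become strongly basic only once the ring nitrogen had lost its proton. N7-H7 should therefore be only modestly elongated, beyond a normal ammonium length because of the weak contact from H7 to O6.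

The drawing shows a proton relay through 2-pyridone which converts a zwitterionic tetrahedral adduct into the neutral one.

Now you can turn to the calculation. The source of structures and energies is OrbMol v2 (a neural network potential). For the energies, counting starts at the minimum on the reactant side, with gas-phase free energy (low modes treated after Grimme, 1 atm and 298 K); in that minimum the molecules form one complex.

So how high is the climb? The calculation yields a barrier that comes to 1.9 kcal/mol. The blind forecast of 3.0 kcal/mol for the barrier lay 1.1 kcal/mol too high. Only one starting conformer and arrangement of the partners was followed.

And the two sides of the drawing? Next comes a -3.1 kcal/mol reaction energy between the minima at either end, where the products lie together as one complex.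

Let us go through the bonds one at a time. One word on terms: the bond orders are Wiberg values, computed with GFN2-xTB.

Take N7 and its proton. The saddle point has N7-H7 with a bond order of 0.52 in the transition state. In length, the computation yields N7-H7 at 1.05 Å in the path's first minimum and N7-H7 at 1.21 Å at the saddle. The guess of 1.12 Å for N7-H7 was 0.09 Å too short.

What about the bonds that form? O2-H4 at the transition state, 1.19 Å, is shorter than H7-O6, 1.29 Å. The saddle point carries O2-H4 with a bond order of 0.44 at the transition state and H7-O6 with a bond order of 0.36. Inside the pyridone ring system, you find O6-C9 with a bond order of 1.32. For comparison, the optimised structures have O2-H4 of length 0.99 Å at the end of the path and H7-O6 at 1.00 Å at the path's product end.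

And the proton on the ring nitrogen? At the transition state you see N4-H4 with a bond order of 0.43 at the saddle point. The geometries show N4-H4 at 1.05 Å at the path's reactant end and N4-H4 at 1.28 Å at the saddle. The guess of 1.28 Å for N4-H4 proved right to the printed digit. The potential mimics ωB97M-V with def2-TZVPD. The energy of the saddle point was lowered by three tenths of a kcal/mol, to match DFT on like steps.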